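`Clc1cc[n:5]cc1.C#C[CH2:8][N+:6](C)(C)C`

The ring nitrogen N5 of `Clc1cc[n:5]cc1` carries no substituent of its own. It sits in a six-membered ring with five carbons; the two ring carbons next to N5 each bear a hydrogen, and the chlorine stands on the ring carbon across from N5. In `C#C[CH2:8][N+:6](C)(C)C` the methylene carbon C8 bears two hydrogens and sits between an ethynyl group and N6. N6 has four carbon neighbours, C8 and three methyl groups, and it carries a formal positive charge. The reaction as drawn is `Clc1cc[n:5]cc1.C#C[CH2:8][N+:6](C)(C)C>>C#C[CH2:8][n+:5]1ccc(Cl)cc1.C[N:6](C)C`. The step drawn here, read from left to right, is a bimolecular transfer of an alkyl group from an onium salt to an azine or azole.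

Comparing the two sides, one bond forms, N5-C8, and one bond breaks, C8-N6. On the right, C8 stands between the ethynyl group and N5, in `C#C[CH2:8][n+:5]1ccc(Cl)cc1`, and the formal positive charge sits on N5. N6 keeps its three methyl groups and appears as the neutral molecule `C[N:6](C)C`. The carbon-chlorine bond and the ethynyl group appear unchanged on both sides, and each side carries one positive charge overall. C8 is the one carbon that changes its partner: N6 on the left, N5 on the right.

The path is followed here through the three atoms N5, C8 and N6. What follows is electronic energy at B3LYP-D3(BJ)/ma-def2-SVP (with p functions on hydrogen) in a conductor-like polarizable continuum model of acetonitrile, with each barrier counted from the complex of the two partners, wherever nothing else is named; the geometries were optimised in that medium too. The bond orders are of Wiberg's kind, in the IAO basis. The bonds to watch are N5-C8 and C8-N6, and in the calculation the point at 5% of the stretch of the path in which the bonds change has an electronic energy at B3LYP-D3(BJ)/ma-def2-SVP (with p functions on hydrogen) in a conductor-like polarizable continuum model of acetonitrile of 11.3 kcal/mol above the complex of the two partners, with 2.47 Å for N5-C8 (bond order 0.05), 1.64 Å for C8-N6 (0.83). Along the path the bonds change in one stage.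

Where does the transition state lie? The transition state lies at 56% of the stretch of the path in which the bonds change. How far have the bond changes come there? Judged by how far the bond changes have come at the transition state, 55% on average (under 40% early, over 60% late), the transition state is central; the per cent of the stretch says where it lies on the way, which is another measure. How high does this saddle point stand? The climb to it comes out as a 30.4 kcal/mol barrier in electronic energy above the complex of the two partners at B3LYP-D3(BJ)/ma-def2-SVP (with p functions on hydrogen) in a conductor-like polarizable continuum model of acetonitrile. Beside it stands a 36.3 kcal/mol barrier in electronic energy above the complex of the two partners at ωB97M-V/def2-TZVP//B3LYP-D3(BJ)/ma-def2-SVP (with p functions on hydrogen) in a conductor-like polarizable continuum model of acetonitrile.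

On the other side of the saddle point, attention returns to N5-C8 and C8-N6: the point at 98% of the stretch of the path in which the bonds change has an electronic energy at B3LYP-D3(BJ)/ma-def2-SVP (with p functions on hydrogen) in a conductor-like polarizable continuum model of acetonitrile of 16.4 kcal/mol above the complex of the two partners, with 1.60 Å for N5-C8 (bond order 0.84), 2.58 Å for C8-N6 (0.04). The path goes on beyond the point at 98% of that stretch: the energy there is still 5.7 kcal/mol above the minimum at the product end of the path. The step has a reaction energy of 10.7 kcal/mol in electronic energy between the minima at the two ends of the path at B3LYP-D3(BJ)/ma-def2-SVP (with p functions on hydrogen) in a conductor-like polarizable continuum model of acetonitrile.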